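The reactant `C/[N:8]=[C:7](\C)[O:3][C:1](=O)c1cccc(Cl)c1` carries a methyl group on N8, a methyl group on C7, and on C1 a carbonyl oxygen and a benzene ring with chlorine at the meta position. The product is `C[N:8]([C:7](C)=[O:3])[C:1](=O)c1cccc(Cl)c1`. As drawn, from left to right, this step is a Mumm rearrangement. The left-hand molecule is an isoimide. Its N8 is doubly bonded to C7, and C7 is singly bonded to O3, the bridging oxygen between C7 and the acyl carbon C1. Here N8 has two bonded neighbours and no bond to C1; the two atoms are connected only through C7 and O3. The right-hand molecule is an imide, an isomer of the reactant. Its N8 has three bonded neighbours, all carbon: the methyl carbon, C7 and C1. On the product side, N8-C1 is the new bond, and O3-C1 is gone. As drawn, C7-O3 rises to a double bond, and C7-N8 drops to a single bond. O3 stands in the product as a terminal carbonyl oxygen, which makes C7 the carbonyl carbon of an acetyl group. C1 is the carbonyl carbon of a meta-chlorobenzoyl group, and both acyl groups sit on N8. All energies are electronic energies in the gas phase; by reaction energy is meant the difference between the reactant and the product, each at its lowest located minimum; the geometries come from B3LYP-D3(BJ)/def2-SVP and stay the same at both levels. At B3LYP-D3(BJ)/def2-SVP this step's reaction energy is -15.9 kcal/mol; at ωB97M-V/def2-TZVP it is -14.3 kcal/mol, a shift of +1.6 kcal/mol. In this class, with 147 steps counted, shifts run from +1.5 kcal/mol to +3.1 kcal/mol in eight cases of ten, with a median of +2.3 kcal/mol; this step, one of those counted, lies inside that span. Given a further step of the class, its reaction energy at B3LYP-D3(BJ)/def2-SVP plus 2.3 kcal/mol stands for the one at ωB97M-V/def2-TZVP, give or take 0.8 kcal/mol, as far as that span reaches from the median; the margin is on the shift between the two levels alone, not on how accurate either level is. Worked on this step, -15.9 kcal/mol plus 2.3 kcal/mol makes -13.6 kcal/mol; the calculation at ωB97M-V/def2-TZVP has -14.3 kcal/mol, a gap of 0.7 kcal/mol, inside the margin.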